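What could the forecaster see? It could see the structures, drawn as `C[C:8]1(C)[CH:3]=[CH:5][CH:6]=[C:2](c2ccncc2)[S:4]1>>C[C:8](C)=[CH:3]/[CH:5]=[CH:6]\[C:2](c1ccncc1)=[S:4]`, and the bonds that change, but no energy and no distance of the calculation. The step drawn here, read from left to right, is a six-electron ring opening of a 2H-thiopyran, in which the bond from sulfur to the saturated ring carbon breaks, to an open-chain thiocarbonyl compound with a cis middle double bond.

The reactant is a six-membered ring of five carbons and one sulfur. C8 bears two methyl groups, C2 bears a pyridyl ring, and S4 is bonded to both of these carbons. S4-C8 is the one bond that breaks. In the drawing, C3-C5 and C6-C2 drop to single bonds, while S4-C2, C8-C3 and C5-C6 rise to double bonds. What has to be known is the height of the barrier, the length of S4-C8 at the transition state and the look of that transition state.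

The forecaster reasoned that the two methyl groups on C8 would stabilize the new double bond there and ease the stretch. It reasoned that conjugation with the pyridyl group would lower the cost of the carbon-sulfur double bond. The forecaster argued against this that a thiocarbonyl pi bond would be weak next to the single bond it replaces, so the open form should lie somewhat above the ring. The forecaster pictured a transition state with the overlap in S4-C8 largely lost and the pi system only partway reorganized. The forecaster concluded with a figure for the barrier, a figure for that length and a central transition state.

Each of these claims now needs its number. A height needs its footing named: here the level is ωB97M-V/def2-TZVP//B3LYP-D3(BJ)/def2-SVP in the gas phase, energies are told in electronic energy and a barrier is measured from the reactant at its lowest located minimum, save where something else is named. What lies between the two ends of the path? The path has a single stage. And how high is the climb? The calculation gives a barrier that comes to 31.4 kcal/mol in electronic energy above the reactant at its lowest located minimum at ωB97M-V/def2-TZVP//B3LYP-D3(BJ)/def2-SVP in the gas phase. The blind forecast of 27.0 kcal/mol for the barrier in electronic energy above the reactant at its lowest located minimum at ωB97M-V/def2-TZVP//B3LYP-D3(BJ)/def2-SVP in the gas phase proved 4.4 kcal/mol too low. What about the far end of the step? The open chain comes with a 19.4 kcal/mol reaction energy in electronic energy between the reactant and the product, each at its lowest located minimum at ωB97M-V/def2-TZVP//B3LYP-D3(BJ)/def2-SVP in the gas phase.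

Then the breaking bond itself: how long is it at the top of the climb? The optimised structures show an S4-C8 distance of 1.86 Å at the reactant end of the path and an S4-C8 distance of 2.64 Å at the transition state. On that distance, the forecast of 2.40 Å for S4-C8 proved 0.24 Å too short.

A length speaks for one bond alone, and the remaining questions concern the electrons. By bond order is meant the Wiberg bond order in the IAO basis, by charge the IAO charge, at B3LYP-D3(BJ)/def2-SVP. Where does the charge sit at the two ends of the breaking bond? Sulfur has 0.14 e on S4 at the reactant end of the path and -0.09 e on S4 at the transition state. The saturated ring carbon has -0.01 e on C8 at the reactant end of the path and 0.14 e on C8 at the transition state.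

What remains is the state of each bond at the top. The breaking bond shows a bond order of 0.28 for S4-C8. Next come a bond order of 1.48 for S4-C2, a bond order of 1.45 for C8-C3 and a bond order of 1.44 for C5-C6. Then come a bond order of 1.37 for C3-C5 and a bond order of 1.34 for C6-C2. Put as a share of the whole change, S4-C8 has made 74% of its change in bond order. The blind forecast that the transition state would be central does not hold: this is a late transition state.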